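`CC(=O)OC[C:9](=[C:1]=[O:7])[C:5](C)=[O:3].C[C:10]#[CH:6]>>CC(=O)OC[c:9]1[c:1](=[O:7])[cH:6][c:10](C)[o:3][c:5]1C`

`COC[C:9](=[C:1]=[O:7])[C:5](C)=[O:3].C[C:10]#[CH:6]>>COC[c:9]1[c:1](=[O:7])[cH:6][c:10](C)[o:3][c:5]1C`

Taken from left to right as drawn, each of the two reactions is a [4+2] cycloaddition of an alpha-oxoketene with an alkyne to a 4H-pyran-4-one.

The single change between the two structures is the group on C9: the acetoxymethyl member carries an acetoxymethyl group there, the methoxymethyl member a methoxymethyl group. The left-hand side of each reaction holds two molecules: propyne, with its triple bond C10-C6, and a ketene whose C9 bears the changed group, the ketene carbon C1 with its oxygen O7, and the acetyl carbon C5 with its oxygen O3. The right-hand side holds one molecule, which contains a six-membered ring. In both reactions the right-hand side has two bonds that the left-hand side has not, O3-C10 and C1-C6, and these close the ring through O3, C5, C9, C1, C6 and C10. No bond is gone. O3-C5 and C9-C1 each drop to a single bond, C10-C6 drops to a double bond, and C5-C9 rises to a double bond. On both sides the methylene carbon of the changed group is bonded to C9, an atom whose own bonds change and which stands next to C1 and C5. The acetyl or methyl end that tells the two groups apart stands on the oxygen of the group, two atoms away from C9.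

For both members the reaction energy is taken between the separate, relaxed molecules of the two sides, right-hand side less left-hand side; the four numbers rest on the structures optimised at B3LYP-D3(BJ)/def2-SVP, on which the harmonic frequencies are computed at the same level; neither the level nor the medium changes: each number is a reaction energy at B3LYP-D3(BJ)/def2-SVP in the gas phase; reaction energies are ranked with their signs, the more negative being the lower, and not ranked at 1.0 kcal/mol or less apart; in the free energies the temperature is 298.15 K and each molecule is an ideal gas at 1 atm; where two molecules become one, the free motion of two is traded for vibration in one, and the entropy so lost puts the reaction energy in free energy above the electronic one. The acetoxymethyl member has a reaction energy of -63.8 kcal/mol in electronic energy, the methoxymethyl member one of -64.9 kcal/mol, so that the methoxymethyl member lies 1.1 kcal/mol lower. The reaction energies in free energy are -45.2 kcal/mol (the acetoxymethyl member) and -46.4 kcal/mol (the methoxymethyl member); the two differ by 1.2 kcal/mol, with the methoxymethyl member the lower. Run the methoxymethyl member's reaction forwards and the acetoxymethyl member's backwards, on paper: the energy of that exchange is the methoxymethyl member's reaction energy less the acetoxymethyl member's. The step from electronic energy to free energy changes the reaction energy of the acetoxymethyl member by +18.6 kcal/mol and that of the methoxymethyl member by +18.5 kcal/mol; with its sign, the difference is -1.1 kcal/mol before and -1.2 kcal/mol after the change, 0.1 kcal/mol apart. From 231 reactions of this class 335 pairs were formed and counted: signs aside, the median is 18.8 kcal/mol for a reaction energy's shift and 0.5 kcal/mol for a difference's change, and 1.1 kcal/mol bounds the change in eight pairs out of ten; a lower member can be named in electronic energy in 218 pairs: in free energy the same member is lower in 202, the other in none, and the call is too close in 16; the pairs counted for the class include this pair. On a further pair from this class, no correction is applied: the difference in electronic energy is taken over in free energy, and eight times out of ten that misses by 1.1 kcal/mol or less; the ranking is kept in 202 of 218 ranked pairs; one reaction energy alone shifts by 18.8 kcal/mol in the median, at least double the 0.5 kcal/mol of a difference; agreement between the two settings is counted; the accuracy of the harmonic treatment is a separate matter. In this pair the difference changes by 0.1 kcal/mol, within the rule's 1.1 kcal/mol; and the methoxymethyl member keeps the lower reaction energy from electronic energy to free energy.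

How often such an estimate holds was counted on some computed cases of the class; for further cases it may hold less often.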